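Let us start with what is on the board. One partner is `C[C:4](C)=[N+:3]=[N-:5]`: C4 bears two methyl groups and is drawn with a double bond to N3, which carries a formal positive charge, and N3 is drawn with a double bond to the terminal N5, which carries the formal negative charge. The other partner is `C/[CH:2]=[CH:6]/[N+](=O)[O-]`: an alkene in which C2 bears a methyl group and a hydrogen, and C6 bears the nitro group and a hydrogen.

The product is `C[C:4]1(C)[N:3]=[N:5][C@@H:2](C)[C@@H:6]1[N+](=O)[O-]`, a ring of five atoms as drawn. We read around it: C4, N3, N5, C2, C6 and back to C4. Two bonds form. C4-C6 is a new bond between the carbon with the two methyl groups and the carbon with the nitro group. N5-C2 is a new bond between the terminal nitrogen and the carbon with the single methyl group. Within the partners, C4-N3 drops to a single bond, and C6-C2 drops to a single bond. N3 and N5 stay joined by a double bond as drawn, and both formal charges are gone in the product.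

So much for the drawing. What remains open we write as questions. How high is the barrier? Where on the way does the top lie? How long are the two new bonds at a given point, and how much bond is in them?

For that we need conventions. On energies: barriers are counted from the complex of the two partners; unless something else is named they are given in electronic energy, in the gas phase, at B3LYP-D3(BJ)/def2-SVP. On bonding: by bond order is meant the Wiberg bond order in the IAO basis, by charge the IAO charge.

Now we walk along the path from the reactant end. Our stop on the climb is a place to look at the two gaps across which the ring closes, carbon to carbon and nitrogen to carbon: at 25% of the stretch of the path in which the bonds change the electronic energy at B3LYP-D3(BJ)/def2-SVP in the gas phase is 9.6 kcal/mol above the complex of the two partners, with C4-C6 at 2.53 Å (bond order 0.13), N5-C2 at 2.29 Å (0.20).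

Next comes the top itself. How high is it? The calculation gives a barrier in electronic energy above the complex of the two partners at B3LYP-D3(BJ)/def2-SVP in the gas phase that comes to 12.4 kcal/mol. On the same geometries, with the second functional, we get a barrier in electronic energy above the complex of the two partners at ωB97M-V/def2-TZVP//B3LYP-D3(BJ)/def2-SVP in the gas phase that comes to 12.7 kcal/mol. And where does this top sit? In the computed path the transition state lies at 44% of the stretch of the path in which the bonds change.

Does anything interrupt the way from there to the ring, a second hump or a resting place? According to the calculation, C4-C6 is half changed at 59% of that stretch, N5-C2 is half changed at 53% of that stretch, and the path has a single stage.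

What is left is the product end. There we look at the same two contacts again, and at where the energy stands relative to our zero: at 96% of the stretch of the path in which the bonds change the electronic energy at B3LYP-D3(BJ)/def2-SVP in the gas phase is 17.2 kcal/mol below the complex of the two partners, with C4-C6 at 1.73 Å (bond order 0.86), N5-C2 at 1.57 Å (0.91).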